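Start with what the drawing shows. One molecule is a cis alkene with an amino group on each of its two carbons, `N/[CH:7]=[CH:2]\N`. The other is a three-atom chain, `[H]/[N:4]=[N:6]/[C-:8]=[NH2+]`, drawn with a negative charge on its carbon end and a positive charge on the nitrogen group attached there; its other end is a nitrogen that carries only a hydrogen. To fix the names, partner A is `[H]/[N:4]=[N:6]/[C-:8]=[NH2+]`, which bears N4, N6 and C8, and partner B is `N/[CH:7]=[CH:2]\N`, which bears C2 and C7. Two new bonds are needed to close a ring of five atoms: C7-C8 forms and C2-N4 forms. In the product the alkene bond C2-C7 drops to a single bond, and N4-N6 drops to a single bond as well, as does the bond from C8 to its amino nitrogen, while N6-C8 rises to a double bond.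

Which end of the chain should bite harder? The forecaster reasoned that the amino group on C8 pushes electrons onto that carbon, so that C8 would be the nucleophilic end and N4 the electrophilic one. It thought the alkene, with two amino groups, would want to act as the nucleophile at both carbons. The forecaster concluded that C2 onto N4 should be the good pairing, while the contact of C7 with C8 would pair two electron-rich atoms and should stay long. On the barrier, the forecaster argued that two electron-rich partners would be a mismatch and that both would give up delocalization. It thought the polarized, poorly stabilized chain should still keep the climb moderate.

Now the saddle point. The calculation gives lengths of 2.24 Å for C7-C8 and 2.53 Å for C2-N4 at the transition state. For the carbon-carbon contact, the forecast of 2.45 Å for C7-C8 came out 0.21 Å too long. For the carbon-nitrogen contact, the forecast of 2.05 Å for C2-N4 came out 0.48 Å too short. As for the sequence, along the path C7-C8 changes before C2-N4. A note on terms: bond orders are Wiberg bond orders in the IAO basis, at B3LYP-D3(BJ)/def2-SVP. On the question of progress at the saddle point, the blind forecast that C2-N4 would be further along than C7-C8 at the transition state has the numbers leaning against it: they put C7-C8 ahead, though not by enough on every measure for a firm call.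

Which partner gives the electrons? The orbital energies speak to that: the gap from the HOMO of partner B to the LUMO of partner A at B3LYP-D3(BJ)/def2-SVP, 4.2 eV, is smaller than the gap from the HOMO of partner A to the LUMO of partner B at B3LYP-D3(BJ)/def2-SVP, 7.3 eV.

How high is the climb? A word on conventions: energies are given in electronic energy at ωB97M-V/def2-TZVP//B3LYP-D3(BJ)/def2-SVP in the gas phase, unless something else is named, and a barrier is counted from the complex of the two partners. The calculation gives a barrier of 12.9 kcal/mol in electronic energy above the complex of the two partners at ωB97M-V/def2-TZVP//B3LYP-D3(BJ)/def2-SVP in the gas phase. Held against that number, the blind forecast of 16.0 kcal/mol for the barrier in electronic energy above the complex of the two partners at ωB97M-V/def2-TZVP//B3LYP-D3(BJ)/def2-SVP in the gas phase came out 3.1 kcal/mol too high. The ring closure ends with a reaction energy of -58.9 kcal/mol in electronic energy between the minima at the two ends of the path at ωB97M-V/def2-TZVP//B3LYP-D3(BJ)/def2-SVP in the gas phase.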